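Let us begin with what the forecaster had in front of it: the structures, the bonds that change, the level, the medium and the question asked, and no number of any kind from the calculation. We put the same things on the board. The reaction as drawn is `c1coc([C:1]2=[CH:6][C:8](=[O:10])[C:2](=[O:9])[O:3]2)c1>>c1coc([C:1]([CH:6]=[C:8]=[O:10])=[O:3])c1.[C-:2]#[O+:9]`. As drawn, from left to right, this step is a loss of carbon monoxide from a furan-2,3-dione to an alpha-oxoketene.

Let us read the left side slowly. The ring has five atoms, C1, C6, C8, C2 and O3, and it closes from O3 back to C1. C1 carries the furan ring and stands double-bonded to C6, which bears the one hydrogen of this ring. C8 carries the oxygen O10 outside the ring, and C2 carries the oxygen O9. C2 is the atom joined to both C8 and O3. The two bonds that break, O3-C2 and C2-C8, meet at C2, and that carbon leaves with O9 as carbon monoxide. Neither side adds a bond between atoms that were apart. On the right side we have an open chain. O3-C1 rises to a double bond, C6-C1 drops to a single bond, C8-C6 rises to a double bond, and in the departing carbon monoxide C2-O9 rises to a triple bond. The ketene end of the chain is C8 with O10.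

What can we say from the drawing alone? The forecaster reasoned that electron-poor neighbours would weaken C2-C8 between the two carbonyl carbons. It expected that bond to stretch the further of the two at the transition state. It thought O3-C2 would stretch less because O3 would give some electron density back to C2 as C2 moved toward carbon monoxide. The forecaster expected carbon monoxide to be a good leaving group and conjugation to stabilise the products, and it judged that both would ease the barrier. The forecaster pictured the transition state near the middle of the path. It thought both bonds would be clearly lengthened and still short of severed.

Now we turn to the calculation, and we fix our terms for energies: barriers are counted from the reactant at its lowest located minimum; unless something else is named they are given in free energy (low modes after Grimme, 1 M), in the gas phase, at PBE0-D3(BJ)/def2-SVP//B3LYP-D3(BJ)/def2-SVP. For the step as a whole we have a reaction energy in free energy (low modes after Grimme, 1 M) between the separate, relaxed molecules of the two sides at PBE0-D3(BJ)/def2-SVP//B3LYP-D3(BJ)/def2-SVP in the gas phase that comes to 15.4 kcal/mol. How high is the pass between the two sides? The computed path crosses it with a barrier in free energy (low modes after Grimme, 1 M) above the reactant at its lowest located minimum at PBE0-D3(BJ)/def2-SVP//B3LYP-D3(BJ)/def2-SVP in the gas phase that comes to 30.0 kcal/mol. The blind forecast of 30.0 kcal/mol for the barrier in free energy (low modes after Grimme, 1 M) above the reactant at its lowest located minimum at PBE0-D3(BJ)/def2-SVP//B3LYP-D3(BJ)/def2-SVP in the gas phase was exactly right, which counts as a hit.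

Let us look at the geometry, one bond at a time. The ring starts out with O3-C2 measuring 1.39 Å at the reactant end of the path, and the path carries it to O3-C2 measuring 2.06 Å at the transition state. The forecast of 1.80 Å for O3-C2 was 0.26 Å too short. The other bond to the departing carbon starts with C2-C8 measuring 1.56 Å at the reactant end of the path, and then we reach C2-C8 measuring 2.07 Å at the transition state. On that distance, the forecast of 2.05 Å for C2-C8 was 0.02 Å too short, which counts as a hit. The guess that C2-C8 would stretch the further of the two does not hold: O3-C2 has lengthened more.

Two words need fixing here: by bond order is meant the Wiberg bond order in the IAO basis, by charge the IAO charge, at B3LYP-D3(BJ)/def2-SVP. What do the atoms carry along the way? For the departing carbon we read a charge of 0.47 e on C2 at the reactant end of the path and then a charge of 0.27 e on C2 at the transition state. The ring oxygen goes from a charge of -0.32 e on O3 at the reactant end of the path to a charge of -0.42 e on O3 at the transition state. The ketene carbon goes from a charge of 0.29 e on C8 at the reactant end of the path to a charge of 0.42 e on C8 at the transition state.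

What about the bonds themselves at the pass? For the pair that breaks, the bond order of O3-C2 at the transition state, 0.26, is smaller than that of C2-C8, 0.37. The chain shows a bond order of 1.52 for O3-C1 at the transition state, a bond order of 1.44 for C8-C6 and a bond order of 1.20 for C6-C1. The leaving fragment has a bond order of 2.38 for C2-O9.

Now we follow the change along the path. Along the path the bonds change in one stage. Along the path O3-C2 changes before C2-C8. How far have the two bonds come? O3-C2 stands at 74% of its change in bond order at the transition state, and C2-C8 stands at 58% of its change in bond order. The two breaking bonds have made 66% of their change in bond order on average. The blind forecast that the transition state would be central does not hold: this is a late transition state. For steps of this kind the more reliable ωB97M-V/def2-TZVP puts the reaction energy about 16 kcal/mol lower than PBE0-D3(BJ)/def2-SVP does, which would make it about -1 kcal/mol in free energy for this step. For steps of this kind ωB97M-V/def2-TZVP puts the barrier about 7 kcal/mol lower than PBE0-D3(BJ)/def2-SVP does.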